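The azide `O=[N+]([O-])c1cccc([N:6]=[N+:4]=[N-:1])c1` carries an aromatic ring on N6, the nitrogen at one end of the azide chain, with N4 in the middle and N1 bare at the other end. The ring bears a nitro group meta to N6. The alkyne `COC(=O)C[C:2]#[CH:5]` has a hydrogen on C5, while C2 carries a methylene group that leads on to the methyl ester, one saturated carbon away from the triple bond. In the names of the two paths, the substituted carbon is C2, the terminal nitrogen is N1 and the substituted nitrogen is N6.

Two bonds form on each path, and either way the product is a triazole. On the substituted carbon at terminal nitrogen path, drawn as `O=[N+]([O-])c1cccc([N:6]=[N+:4]=[N-:1])c1.COC(=O)C[C:2]#[CH:5]>>COC(=O)C[c:2]1[n:1][n:4][n:6](-c2cccc([N+](=O)[O-])c2)[cH:5]1`, N1-C2 and N6-C5 form. Its product `COC(=O)C[c:2]1[cH:5][n:6](-c2cccc([N+](=O)[O-])c2)[n:4][n:1]1` has the aromatic ring on N6 beside the hydrogen-bearing C5. On the substituted carbon at substituted nitrogen path, drawn as `O=[N+]([O-])c1cccc([N:6]=[N+:4]=[N-:1])c1.COC(=O)C[C:2]#[CH:5]>>COC(=O)C[c:2]1[n:6](-c2cccc([N+](=O)[O-])c2)[n:4][n:1][cH:5]1`, N6-C2 and N1-C5 form. Its product `COC(=O)C[c:2]1[cH:5][n:1][n:4][n:6]1-c1cccc([N+](=O)[O-])c1` has the aromatic ring and the ester arm on the neighbouring atoms N6 and C2.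

From these structures the forecaster reasoned that the methylene spacer would insulate the triple bond from the ester group. It thought that the alkyne should behave like a plain alkyl-substituted terminal alkyne. The forecaster reasoned that the nitro group would not strongly distinguish the two ends of the azide. It reasoned that N1 should prefer C5, and it judged that this effect would be small. The forecaster argued that the spatial demands of the two groups would decide. On the substituted carbon at substituted nitrogen path the ester arm on C2 and the ring on N6 would approach each other across the forming N6-C2 bond. On the other path the two groups should sit on opposite sides of the forming ring. The forecaster expected that the substituted carbon at terminal nitrogen path would have the lower barrier, and it guessed a size for the gap between the two.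

Energies are given in electronic energy at ωB97M-V/def2-TZVP//B3LYP-D3(BJ)/def2-SVP in the gas phase and a barrier is counted from the separated molecules, unless something else is named. The blind forecast that the substituted carbon at terminal nitrogen path would have the lower barrier does not hold: the barrier in electronic energy above the separated molecules at ωB97M-V/def2-TZVP//B3LYP-D3(BJ)/def2-SVP in the gas phase on the substituted carbon at substituted nitrogen path, 16.0 kcal/mol, is lower than that on the substituted carbon at terminal nitrogen path, 19.6 kcal/mol. The substituted carbon at substituted nitrogen path is favoured over the substituted carbon at terminal nitrogen path, of the paths computed, and the barrier in electronic energy above the separated molecules at ωB97M-V/def2-TZVP//B3LYP-D3(BJ)/def2-SVP in the gas phase of the substituted carbon at substituted nitrogen path lies 3.6 kcal/mol below that of the substituted carbon at terminal nitrogen path. The blind forecast of 1.5 kcal/mol for the gap by which the substituted carbon at terminal nitrogen path would lie below the other, both barriers taken in electronic energy above the separated molecules at ωB97M-V/def2-TZVP//B3LYP-D3(BJ)/def2-SVP in the gas phase, came out 5.1 kcal/mol too large.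

What do the two transition states look like? Bond orders are Wiberg bond orders in the IAO basis, at B3LYP-D3(BJ)/def2-SVP. The forming bonds of the substituted carbon at terminal nitrogen path come next. N6-C5 has covered 21% of the way to its product bond order at the transition state of the substituted carbon at terminal nitrogen path, and N1-C2 has covered 23% of the way to its product bond order. N1-C2 and N6-C5 are about equally far along at the transition state of the substituted carbon at terminal nitrogen path. The other pairing of atoms has its own pair of figures. N6-C2 has covered 19% of the way to its product bond order at the transition state of the substituted carbon at substituted nitrogen path, and N1-C5 has covered 27% of the way to its product bond order.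

How far has each saddle point come overall? The mean share of their change in bond order that the two forming bonds have made at the transition state of the substituted carbon at terminal nitrogen path, 22%, and that at the transition state of the substituted carbon at substituted nitrogen path, 23%, are about the same. The transition state is early in both paths. The balance between the two forming bonds of each path is given by the synchronicity. The synchronicity at the transition state of the substituted carbon at terminal nitrogen path, 0.94, is larger than that at the transition state of the substituted carbon at substituted nitrogen path, 0.84.

Beyond the saddle points lie the two triazoles. The reaction energy in electronic energy between the separate, relaxed molecules of the two sides at ωB97M-V/def2-TZVP//B3LYP-D3(BJ)/def2-SVP in the gas phase on the substituted carbon at terminal nitrogen path, -74.7 kcal/mol, is lower than that on the substituted carbon at substituted nitrogen path, -73.2 kcal/mol. One further comparison takes the barriers from the method of the geometries. The barrier in electronic energy above the separated molecules at B3LYP-D3(BJ)/def2-SVP in the gas phase on the substituted carbon at terminal nitrogen path, 13.6 kcal/mol, is higher than that on the substituted carbon at substituted nitrogen path, 8.7 kcal/mol.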